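`C[C:1](=[O:5])[C@H:7](C1CCC1)[SiH:6](C)C`

Si6-O5 has to be made and Si6-C7 has to be broken in the reaction `C[C:1](=[O:5])[C@H:7](C1CCC1)[SiH:6](C)C>>C/[C:1]([O:5][SiH:6](C)C)=[CH:7]\C1CCC1`.

The step drawn here, read from left to right, is a 1,3-shift of a silyl group from carbon to oxygen.

The reactant, `C[C:1](=[O:5])[C@H:7](C1CCC1)[SiH:6](C)C`, is a ketone: C1 carries a methyl group, is doubly bonded to O5, and has its remaining bond to C7. C7 is a stereocentre with four different partners: C1, a hydrogen, a cyclobutyl group and the silicon atom Si6. Si6 bears two methyl groups and one hydrogen, and in the reactant it has no bond to oxygen. The product, `C/[C:1](=[CH:7]\C1CCC1)[O:5][SiH:6](C)C`, is a silyl enol ether. In it, Si6-O5 is the new bond, joining the silicon atom to the oxygen atom, and Si6-C7 is lost. C7 now has a hydrogen and the cyclobutyl group as its partners beside C1. C7-C1 rises to a double bond, and C1-O5 drops to a single bond. O5 is now a bridge between C1 and Si6. The stereocentre at C7 is gone, and the new double bond has a drawn geometry: the cyclobutyl group on C7 stands cis to the methyl group on C1 and trans to O5.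

The geometries come from B3LYP-D3(BJ)/def2-SVP and stay the same at both levels; a reaction energy is the difference between the reactant and the product, each at its lowest located minimum; all energies are electronic energies in the gas phase. At M06-2X/def2-TZVP this step's reaction energy is -11.2 kcal/mol; at ωB97M-V/def2-TZVP it is -8.5 kcal/mol, a shift of +2.7 kcal/mol. Within the class, over 203 counted steps, shifts run from +2.5 kcal/mol to +3.4 kcal/mol in eight cases of ten, with a median of +2.9 kcal/mol; this step, one of those counted, lies inside that span. As to a further step of the class, the class's rule gives that step's reaction energy at ωB97M-V/def2-TZVP as the one at M06-2X/def2-TZVP plus 2.9 kcal/mol, give or take 0.5 kcal/mol, as far as that span reaches from the median; the margin tells how well the one level can stand in for the other in this class, not how accurate either is. For this step the rule yields -11.2 kcal/mol plus 2.9 kcal/mol, that is -8.3 kcal/mol, against -8.5 kcal/mol at ωB97M-V/def2-TZVP; the two values lie 0.2 kcal/mol apart, inside the margin.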